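I start with the drawing: `O=C(C(F)(F)F)[C:7]1=[CH:2][C@@H:1](c2ccccc2)[O:8][C:9](=O)[CH2:6]1>>O=[C:9]=[O:8].O=C(C(F)(F)F)[C:7](=[CH2:6])/[CH:2]=[CH:1]\c1ccccc1`. C1 carries the phenyl group and one hydrogen, and it is bonded to the ring oxygen O8. C2 is its neighbour, a ring carbon with one hydrogen and a double bond to C7. C7 carries the trifluoroacetyl group. C6 is a methylene group between C7 and C9. C9 bears a carbonyl oxygen and is bonded to O8. The reactant is a six-membered ring.

Now I read off what has to change. C6-C9 breaks. C1-O8 breaks. Two bonds break and none forms. C6-C7 rises to a double bond, and C2-C1 rises to a double bond. C7-C2 drops to a single bond. O8-C9 rises to a double bond, and C9 with its two oxygens leaves as carbon dioxide. The open chain keeps the phenyl group on C1 and the trifluoroacetyl group on C7, with C6 as a methylene end.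

As drawn, from left to right, this step is a retro-hetero-Diels-Alder loss of carbon dioxide from a 3,6-dihydro-2-pyranone to a diene.

I have one saddle point here, and I want its height. How high is it? From which point do I count? What happens to the number at other levels on the same geometries?

I fix the convention now: energies are given in electronic energy at ωB97M-V/def2-TZVP//B3LYP-D3(BJ)/def2-SVP in the gas phase, unless something else is named, and a barrier is counted from the reactant at its lowest located minimum. For this step the calculation gives a 50.5 kcal/mol barrier in electronic energy above the reactant at its lowest located minimum at ωB97M-V/def2-TZVP//B3LYP-D3(BJ)/def2-SVP in the gas phase.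

Next comes the starting point. The reactant is one molecule, and its path begins at a minimum of its own. For that second starting point I have a 50.5 kcal/mol barrier in electronic energy above the minimum at the reactant end of the path at ωB97M-V/def2-TZVP//B3LYP-D3(BJ)/def2-SVP in the gas phase.

Now I hold the geometries and change the level. Side by side, the barrier in electronic energy above the reactant at its lowest located minimum in the gas phase, always with the saddle point and the minima on both sides as optimised at B3LYP-D3(BJ)/def2-SVP, comes to 41.8 kcal/mol at B3LYP-D3(BJ)/def2-SVP, 38.8 kcal/mol at B3LYP-D3(BJ)/def2-TZVP, 45.4 kcal/mol at PBE0-D3(BJ)/def2-TZVP, 47.3 kcal/mol at ωB97X-D/6-311+G(d,p) and 50.5 kcal/mol at ωB97M-V/def2-TZVP.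

I take the shifts one at a time, each against the level of the geometry. Going from B3LYP-D3(BJ)/def2-SVP to B3LYP-D3(BJ)/def2-TZVP//B3LYP-D3(BJ)/def2-SVP, in electronic energy in the gas phase, lowers the barrier, counted from the reactant at its lowest located minimum, by 3.0 kcal/mol. My second comparison is this one: going from B3LYP-D3(BJ)/def2-SVP to PBE0-D3(BJ)/def2-TZVP//B3LYP-D3(BJ)/def2-SVP, in electronic energy in the gas phase, raises the barrier, counted from the reactant at its lowest located minimum, by 3.6 kcal/mol. My third is this one: going from B3LYP-D3(BJ)/def2-SVP to ωB97X-D/6-311+G(d,p)//B3LYP-D3(BJ)/def2-SVP, in electronic energy in the gas phase, raises the barrier, counted from the reactant at its lowest located minimum, by 5.5 kcal/mol.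

Where does the step lead? I look at the two ends of the path, with the ring at one end and carbon dioxide and the open chain at the other.

The geometry's own level has a reaction energy of 0.5 kcal/mol in electronic energy between the minima at the two ends of the path at B3LYP-D3(BJ)/def2-SVP in the gas phase.

The step ends with a reaction energy of 2.3 kcal/mol in electronic energy between the minima at the two ends of the path at ωB97M-V/def2-TZVP//B3LYP-D3(BJ)/def2-SVP in the gas phase.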